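What exactly do people mean when they quote "the barrier" for this rearrangement, and which number should I use?

Let us begin with the drawing, because the structures come before any number: `COC[C:3](=[CH2:9])[CH2:1][O:2][C:6]#[N:7]>>COC[C:3]([CH2:9][N:7]=[C:6]=[O:2])=[CH2:1]`. C3 carries a methoxymethyl group and is double-bonded to the methylene carbon C9. Its other neighbour, the methylene carbon C1, bears O2, and O2 carries the cyano group, with C6 triple-bonded to N7. Across the arrow, N7-C9 forms and O2-C1 breaks. C1-C3 rises to a double bond, while C3-C9 drops to a single bond. C6-O2 rises to a double bond, and N7-C6 drops to a double bond. The reacting atoms form a ring of six atoms at the transition state.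

The step drawn here, read from left to right, is a [3,3]-sigmatropic rearrangement of an allylic cyanate or thiocyanate to an isocyanate or isothiocyanate.

Now try to estimate the step from the structures alone, as a forecaster did. The forecaster reasoned that the allylic carbon-oxygen bond was weak and well aligned with the developing pi system. It thought the nitrogen end a good partner, mistakenly picturing its lone pair as already pointing along the right axis, when in fact that lone pair points outward along the linear cyanate group, not at C9. The forecaster assumed the methoxymethyl group to be roughly neutral. One would therefore expect a barrier somewhat under that of a simple all-carbon shift. The forecaster judged the cyanate considerably less stable than the isomeric isocyanate. It reasoned that the cumulated double bonds of the isocyanate made better use of the heteroatom lone pairs. It assumed that the relocated alkene contributed little. The step should therefore run strongly downhill.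

Now we need a convention for the numbers: the level is ωB97M-V/def2-TZVP//B3LYP-D3(BJ)/def2-SVP in the gas phase, the energies are given in electronic energy and a barrier is counted from the reactant at its lowest located minimum, unless something else is named. Start from the bare electronic energy, where the saddle point stands at a 20.9 kcal/mol barrier above the reactant at its lowest located minimum, in electronic energy at ωB97M-V/def2-TZVP//B3LYP-D3(BJ)/def2-SVP in the gas phase. The blind forecast of 22.0 kcal/mol for the barrier in electronic energy above the reactant at its lowest located minimum at ωB97M-V/def2-TZVP//B3LYP-D3(BJ)/def2-SVP in the gas phase lies 1.1 kcal/mol over the calculated value and counts as a hit.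

Now walk through the kinds of energy, one at a time. With zero-point energy included, the climb comes to a 19.6 kcal/mol barrier above the reactant at its lowest located minimum, in electronic energy with zero-point energy at ωB97M-V/def2-TZVP//B3LYP-D3(BJ)/def2-SVP in the gas phase. The next kind gives a 19.3 kcal/mol barrier above the reactant at its lowest located minimum, in enthalpy at ωB97M-V/def2-TZVP//B3LYP-D3(BJ)/def2-SVP in the gas phase. The free energy of activation is the difference in Gibbs free energy between the saddle point and the reactant, the quantity that enters the rate of the step. The harmonic treatment gives a 20.4 kcal/mol barrier above the reactant at its lowest located minimum, in free energy (harmonic, 1 atm) at ωB97M-V/def2-TZVP//B3LYP-D3(BJ)/def2-SVP in the gas phase. Treating the low modes differently gives a 20.1 kcal/mol barrier above the reactant at its lowest located minimum, in free energy (low modes after Grimme, 1 atm) at ωB97M-V/def2-TZVP//B3LYP-D3(BJ)/def2-SVP in the gas phase. Moving to the other standard state, the harmonic treatment gives a 20.4 kcal/mol barrier above the reactant at its lowest located minimum, in free energy (harmonic, 1 M) at ωB97M-V/def2-TZVP//B3LYP-D3(BJ)/def2-SVP in the gas phase. The low-mode treatment there gives a 20.1 kcal/mol barrier above the reactant at its lowest located minimum, in free energy (low modes after Grimme, 1 M) at ωB97M-V/def2-TZVP//B3LYP-D3(BJ)/def2-SVP in the gas phase.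

The same structures can also be scored by other methods, and this is a second way the quoted number can vary. On the geometries optimised at B3LYP-D3(BJ)/def2-SVP, the saddle point's and those of the minima on both sides, the barrier in electronic energy above the reactant at its lowest located minimum in the gas phase comes to 16.5 kcal/mol at B3LYP-D3(BJ)/def2-SVP, 14.7 kcal/mol at B3LYP-D3(BJ)/6-31G(d), 23.7 kcal/mol at M06-2X/6-311+G(d,p) and 20.9 kcal/mol at ωB97M-V/def2-TZVP. Two shifts deserve a separate look. Set against B3LYP-D3(BJ)/def2-SVP, B3LYP-D3(BJ)/6-31G(d)//B3LYP-D3(BJ)/def2-SVP lowers the barrier, counted from the reactant at its lowest located minimum, by 1.8 kcal/mol; both barriers are in electronic energy in the gas phase. Next, set against B3LYP-D3(BJ)/def2-SVP, M06-2X/6-311+G(d,p)//B3LYP-D3(BJ)/def2-SVP raises the barrier, counted from the reactant at its lowest located minimum, by 7.2 kcal/mol; both barriers are in electronic energy in the gas phase.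

That leaves the question of where the step leads. The path ends with a reaction energy of -28.0 kcal/mol between the minima at the two ends of the path, in electronic energy at ωB97M-V/def2-TZVP//B3LYP-D3(BJ)/def2-SVP in the gas phase. The step also has a reaction energy of -27.4 kcal/mol between the reactant and the product, each at its lowest located minimum, in electronic energy at ωB97M-V/def2-TZVP//B3LYP-D3(BJ)/def2-SVP in the gas phase. The calculation adds a reaction energy of -31.8 kcal/mol between the minima at the two ends of the path, in electronic energy at B3LYP-D3(BJ)/def2-SVP in the gas phase. The blind forecast of -26.0 kcal/mol for the reaction energy in electronic energy between the reactant and the product, each at its lowest located minimum at ωB97M-V/def2-TZVP//B3LYP-D3(BJ)/def2-SVP in the gas phase lies 1.4 kcal/mol over the calculated value and counts as a hit.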